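Look first at what sits on the reacting atoms. The diene `Cl[C:8]1=[CH:6]C[CH:9]=[CH:2]1` is a five-membered ring; its diene carbons run C6, C8, C2, C9, and chlorine sits on C8, next to C6. The other molecule, `[CH2:5]=[C:3](F)C=O`, has an alkene C3-C5. C3 bears both fluorine and the aldehyde group, while C5 is a plain methylene end. Which bonds must appear? C6-C3 forms and C9-C5 forms, and C8-C2 rises to a double bond, while C6-C8, C2-C9 and C3-C5 drop to single bonds. The whole change is `Cl[C:8]1=[CH:6]C[CH:9]=[CH:2]1.O=C[C:3](F)=[CH2:5]>>O=C[C@@:3]1(F)[C@@H:6]2C[C@@H:9]([CH:2]=[C:8]2Cl)[CH2:5]1`, and the reacting atoms form a ring of six atoms at an endo saddle point, with the aldehyde's carbonyl group s-cis to the alkene C3-C5.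

How high would you put the climb with no computer at hand? The forecaster reasoned that a diene locked in its ring would pay nothing to reach the reactive shape. It thought the aldehyde group should ease the addition, and that fluorine should help somewhat further. The forecaster argued that C3 would have to become a quaternary centre, and it expected this to push the climb up again. For the reaction energy it reasoned that trading two pi bonds for two sigma bonds should release much energy, and it expected the quaternary centre and the vinylic chlorine to trim that somewhat.

Now the convention: what follows is electronic energy at ωB97M-V/def2-TZVP on geometries from B3LYP-D3(BJ)/def2-SVP in the gas phase wherever nothing else is named, with each barrier counted from the separated molecules. For this saddle point the calculation gives a barrier in electronic energy above the separated molecules at ωB97M-V/def2-TZVP//B3LYP-D3(BJ)/def2-SVP in the gas phase that comes to 14.1 kcal/mol. On the height of the climb, the blind forecast of 17.0 kcal/mol for the barrier in electronic energy above the separated molecules at ωB97M-V/def2-TZVP//B3LYP-D3(BJ)/def2-SVP in the gas phase came out 2.9 kcal/mol too high. Between the two sides lies a -32.1 kcal/mol reaction energy in electronic energy between the separate, relaxed molecules of the two sides at ωB97M-V/def2-TZVP//B3LYP-D3(BJ)/def2-SVP in the gas phase. The blind forecast of -31.0 kcal/mol for the reaction energy in electronic energy between the separate, relaxed molecules of the two sides at ωB97M-V/def2-TZVP//B3LYP-D3(BJ)/def2-SVP in the gas phase came out 1.1 kcal/mol too high, which counts as a hit.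

Is that one barrier the only number you can quote for this saddle point? Change the level and see: keeping the structures of the saddle point and of the minima on both sides as B3LYP-D3(BJ)/def2-SVP gave them, the barrier in electronic energy above the separated molecules in the gas phase is 7.1 kcal/mol at B3LYP-D3(BJ)/def2-SVP, 11.4 kcal/mol at B3LYP-D3(BJ)/def2-TZVP, 4.8 kcal/mol at PBE0-D3(BJ)/def2-SVP and 14.1 kcal/mol at ωB97M-V/def2-TZVP. Against the geometry's own level, going from B3LYP-D3(BJ)/def2-SVP to B3LYP-D3(BJ)/def2-TZVP//B3LYP-D3(BJ)/def2-SVP, in electronic energy in the gas phase, raises the barrier, counted from the separated molecules, by 4.4 kcal/mol. With the other functional, going from B3LYP-D3(BJ)/def2-SVP to PBE0-D3(BJ)/def2-SVP//B3LYP-D3(BJ)/def2-SVP, in electronic energy in the gas phase, lowers the barrier, counted from the separated molecules, by 2.3 kcal/mol.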